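The ring of reacting atoms at the saddle point of `C[CH:6]=[CH2:9].[H]/N=C(\C)[CH:7](C)[CH3:2]>>[H]/N=C(\C)[C:7](C)=[CH2:2].C[CH2:6][CH3:9]` has six members, in this order round the ring: C7, C2, H2, C9, C6 and H7. A class here gathers steps in which the same bonds change; in this step two carbon-hydrogen bonds form, two carbon-hydrogen bonds break, a carbon-carbon single bond becomes a double bond and a carbon-carbon double bond becomes a single bond; its fellow members are steps that start from two molecules, from a public data set, recomputed here. Of a structure only the changing bonds, and which of them have an atom in common, decide on membership; 10 non-hydrogen atoms is the largest member's size. One partner is propene, `[CH2:9]=[CH:6]C`, in which C6 bears the methyl group and one hydrogen, and C9 is the methylene end of the double bond C6-C9. The other partner is an imine, `[H]/N=C(\C)[CH:7](C)[CH3:2]`: its imine carbon bears a methyl group and an isopropyl group, and its nitrogen bears one hydrogen. C7 is the tertiary carbon of that isopropyl group, bonded to the imine carbon, to a methyl group, to C2 and to H7. C2 is a methyl carbon of the same group, and H2 is one of its three hydrogens. H7-C7 breaks and C6-H7 forms, so H7 passes from C7 to C6. H2-C2 breaks and C9-H2 forms, so H2 passes from C2 to C9. C7-C2 rises to a double bond, and C6-C9 drops to a single bond. One product is an imine with an isopropenyl group, whose C7 bears the imine carbon, a methyl group and the new double bond to C2, now a methylene end. The other product is propane, in which C6 bears the former H7 and C9 bears the former H2. In this class two molecules meet at the saddle point; its barriers here are measured from the separated molecules, at B3LYP-D3(BJ)/def2-SVP, on that level's own geometries and harmonic frequencies, each gas ideal at 1 atm, 298.15 K. To reach a free energy of activation the electronic barrier is corrected for zero-point energy, for thermal enthalpy and, through minus the temperature times its change, for entropy. In electronic energy the barrier is 37.9 kcal/mol, in free energy 47.9 kcal/mol: this step's correction comes to +10.0 kcal/mol. At the saddle point the two partners travel and tumble as one body; the free motion that is lost shows in the entropy term, +13.5 kcal/mol by itself. +8.1 kcal/mol is the median correction over 74 of the class's steps, and +7.2 kcal/mol to +9.0 kcal/mol holds four in five of them; the step told here lies over that range. For a further step of the class: its electronic barrier plus 8.1 kcal/mol, margin 0.9 kcal/mol: enough in at least four of five counted steps. Here: 46.0 kcal/mol by the sum, 47.9 kcal/mol by the calculation: 1.9 kcal/mol apart, outside the margin. For steps of this kind the more reliable ωB97M-V/def2-TZVP puts the electronic barrier about 10 kcal/mol higher than B3LYP-D3(BJ)/def2-SVP does, which would make it about 48 kcal/mol for this step.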